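Read the labels in `N#Cc1cccc([CH2:7][OH:4])c1.C[C:9](C(F)(F)F)=[O:3]>>N#Cc1cccc([CH:7]=[O:4])c1.C[C@H:9](C(F)(F)F)[OH:3]` for the bonds that have to be made and broken: H7-C9 and H4-O3 form, H7-C7 and O4-H4 break. As drawn, from left to right, this step is an uncatalysed transfer of two hydrogens from an alcohol to a carbonyl group.

The alcohol, `N#Cc1cccc([CH2:7][OH:4])c1`, is a benzene ring with two groups meta to each other: a cyano group and a side chain that starts at C7. C7 is joined to the ring, to O4 and to two hydrogens, one of them H7. O4 carries H4. The carbonyl partner, `C[C:9](=[O:3])C(F)(F)F`, is a ketone: its carbonyl carbon C9 bears a methyl group and a trifluoromethyl group, and it is double-bonded to O3.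

C7-O4 rises to a double bond. The alcohol has become the aldehyde `N#Cc1cccc([CH:7]=[O:4])c1`, with C7 bearing the ring, O4 and one hydrogen. C9-O3 drops to a single bond. The ketone has become the secondary alcohol `C[C@@H:9]([OH:3])C(F)(F)F`, in which C9 bears the methyl group, the trifluoromethyl group, the former H7 and O3, while O3 bears the former H4. With four different groups on it, C9 is a stereocentre, and the drawing gives one configuration of it.

The two barriers told here count from the separated molecules; in this class two molecules meet at the saddle point; all at B3LYP-D3(BJ)/def2-SVP in the gas phase, the geometries and harmonic frequencies too. Zero-point energy is what a molecule's vibrations keep at absolute zero; a barrier takes in its change from starting point to saddle point. This step has an electronic barrier of 15.1 kcal/mol; with zero-point energy it stands at 12.1 kcal/mol: a correction of -3.0 kcal/mol. Four in five of 131 counted steps of the class show a correction from -2.9 kcal/mol to -2.0 kcal/mol, median -2.4 kcal/mol; this step's correction lies under that range. With 2.4 kcal/mol taken off, the electronic barrier met the barrier with zero-point energy within 0.5 kcal/mol in at least four of five counted steps; the same serves for a further step of the class. Here: 15.1 kcal/mol less 2.4 kcal/mol leaves 12.7 kcal/mol, against 12.1 kcal/mol computed: 0.6 kcal/mol apart, outside the margin.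

How often such an estimate holds was counted on some computed cases of the class; for further cases it may hold less often.

On the same geometries the more reliable ωB97M-V/def2-TZVP gives this step an electronic barrier of 24.9 kcal/mol.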